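The groups at the reacting atoms can be read off the drawn step: `O=[C:7]=[CH2:6].c1coc([C:4]#[CH:1])c1>>O=[C:7]1[CH2:6][CH:1]=[C:4]1c1ccco1`. As drawn, from left to right, this step is a [2+2] cycloaddition of a ketene with an alkyne to a cyclobutenone. The ketene `O=[C:7]=[CH2:6]` is a chain of three heavy atoms. Its central carbon C7 bears no hydrogen and has two double bonds, one to the oxygen atom and one to C6. C6 is a methylene end with two hydrogens. The alkyne `c1coc([C:4]#[CH:1])c1` has its triple bond between C4 and C1. C1 is the terminal carbon and bears one hydrogen. C4 bears the furan ring, bonded through the ring carbon next to the ring oxygen. The product `O=[C:7]1[CH2:6][CH:1]=[C:4]1c1ccco1` is a four-membered ring made of the carbonyl carbon C7, the methylene carbon C6 and the two alkene carbons C1 and C4. Two bonds are new on the product side: C6-C1 joins the methylene end of the ketene to the terminal alkyne carbon, and C7-C4 joins the central ketene carbon to the furan-bearing alkyne carbon. What is gone is one bond each from two multiple bonds: C6-C7 drops to a single bond, and C4-C1, triple in the alkyne, is double in the product. Reaction energies are differences between the separate, relaxed molecules of the two sides; the geometries come from B3LYP-D3(BJ)/def2-SVP and stay the same at both levels; all energies are electronic energies in the gas phase. This step's reaction energy is -44.6 kcal/mol at B3LYP-D3(BJ)/def2-SVP and -37.3 kcal/mol at B3LYP-D3(BJ)/def2-TZVP: a shift of +7.3 kcal/mol. Among the 76 steps counted for this class, shifts run from +5.9 kcal/mol to +8.0 kcal/mol in eight cases of ten, with a median of +7.1 kcal/mol; this step is among those counted and lies inside that span. For a further step of this class, add 7.1 kcal/mol to its reaction energy at B3LYP-D3(BJ)/def2-SVP to estimate the one at B3LYP-D3(BJ)/def2-TZVP, give or take 1.2 kcal/mol, as far as that span reaches from the median; that margin is on the change of level alone. Applied to this step, the rule turns -44.6 kcal/mol into -37.5 kcal/mol (plus 7.1 kcal/mol); the calculation at B3LYP-D3(BJ)/def2-TZVP has -37.3 kcal/mol; 0.2 kcal/mol apart, inside the margin.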